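`NC1[CH2:2][CH:1]1[OH:9].[H]/[N:8]=[CH:7]\C`

On seeing the structures, the forecaster thought of an ene-type process in which a ring bond of the three-membered ring would play the part of the alkene. The forecaster pictured the electrons of that bond moving toward the imine carbon while the hydroxyl proton would cross to the imine nitrogen.

How high should the barrier be? The forecaster reasoned that opening the small ring and turning the hydroxyl group into a carbonyl group would both help. Against that, the forecaster judged a neutral imine to be a weak electrophile when nothing but the internal proton assists it. It reasoned also that a proton transfer would have to be aligned with two changes among the heavy atoms.

Where should the proton sit? The forecaster argued that nitrogen would become the better base as the imine carbon takes up electron density, but that the bond from oxygen to hydrogen should resist. H9 was expected roughly midway and somewhat closer to O9 than to N8. From the balance of breaking and forming, the forecaster concluded that the transition state would be central.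

Now the structures themselves. The reaction is `NC1[CH2:2][CH:1]1[OH:9].[H]/[N:8]=[CH:7]\C>>C[CH:7]([NH2:8])[CH2:2]C(N)[CH:1]=[O:9]`, and partner A is `NC1[CH2:2][CH:1]1[OH:9]`, which bears C1, C2, H9 and O9, and partner B is `[H]/[N:8]=[CH:7]\C`, which bears C7 and N8. C7-C2 forms and N8-H9 forms. C2-C1 breaks and O9-H9 breaks. C1-O9 rises to a double bond, and C7-N8 drops to a single bond. The reacting atoms O9, H9, N8, C7, C2 and C1 form a ring of six atoms at the transition state.

What does the climb cost? A word on conventions comes here: what follows is electronic energy at ωB97M-V/def2-TZVP on geometries from B3LYP-D3(BJ)/def2-SVP in the gas phase wherever nothing else is named, with each barrier counted from the complex of the two partners. The geometry level itself yields a barrier of 33.2 kcal/mol in electronic energy above the complex of the two partners at B3LYP-D3(BJ)/def2-SVP in the gas phase. A second functional returns a barrier of 40.0 kcal/mol in electronic energy above the complex of the two partners at M06-2X/def2-TZVP//B3LYP-D3(BJ)/def2-SVP in the gas phase. The calculation finds a barrier of 39.4 kcal/mol in electronic energy above the complex of the two partners at ωB97M-V/def2-TZVP//B3LYP-D3(BJ)/def2-SVP in the gas phase. The blind forecast of 27.0 kcal/mol for the barrier in electronic energy above the complex of the two partners at ωB97M-V/def2-TZVP//B3LYP-D3(BJ)/def2-SVP in the gas phase lies 12.4 kcal/mol under the calculated value.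

Where does that energy go? Reshaping the ring compound takes 72.4 kcal/mol of electronic energy to distort partner A into its transition-state shape at B3LYP-D3(BJ)/def2-SVP in the gas phase, and the imine needs 6.6 kcal/mol of electronic energy to distort partner B into its transition-state shape at B3LYP-D3(BJ)/def2-SVP in the gas phase. Set against these stands an electronic interaction energy of -57.5 kcal/mol between the two distorted partners at the transition state at B3LYP-D3(BJ)/def2-SVP in the gas phase.

Where is the proton at the saddle point? H9 starts with an O9-H9 distance of 0.98 Å at the reactant end of the path, and the optimised saddle point has an O9-H9 distance of 1.41 Å at the transition state. The forecast of 1.18 Å for O9-H9 is 0.23 Å shorter than the calculated value. On the nitrogen side the same structure shows an N8-H9 distance of 1.13 Å. As for that distance, the forecast of 1.30 Å for N8-H9 is 0.17 Å longer than the calculated value.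

What of the carbon skeleton? The ring bond is found with a C2-C1 distance of 1.86 Å, and the new bond with a C7-C2 distance of 2.49 Å.

How far has each bond come? For this question, the bond orders are of Wiberg's kind, in the IAO basis and the charges are IAO charges, at B3LYP-D3(BJ)/def2-SVP. On the proton's two bonds, O9-H9 stands at 66% of its change in bond order at the transition state, and N8-H9 stands at 64% of its change in bond order. Among the carbon atoms, C2-C1 stands at 45% of its change in bond order, while C7-C2 stands at 26% of its change in bond order. On average the four forming and breaking bonds stand at 50% of their change in bond order. On the place of the saddle point along the path, the blind forecast that the transition state would be central holds: the saddle point is central.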